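`CC(=O)OC[C:6]1=[C:4](C#N)[C@@H:2]2O[C@H:7]1[CH:8]=[CH:1]2`

Notes to self, reading the drawing first. C6 carries the acetoxymethyl group and C4 the cyano group, and these two carbons share a double bond. C2 and C7 sit next to them, are linked through the ring oxygen, and bear only a hydrogen each. C8 and C1 share the other double bond and bear only hydrogens too.

The whole step as drawn: `CC(=O)OC[C:6]1=[C:4](C#N)[C@@H:2]2O[C@H:7]1[CH:8]=[CH:1]2>>CC(=O)OC[c:6]1[c:4](C#N)[cH:2]o[cH:7]1.[CH:1]#[CH:8]`. Two bonds break, C2-C1 and C7-C8. C8 and C1 leave as acetylene, and the five atoms left in the bridge, four carbons and the oxygen, remain as the furan ring. The step drawn here, read from left to right, is a retro-Diels-Alder loss of an alkyne from a 7-oxanorbornadiene to a furan.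

From the structures one would expect the two bonds to stretch in a single, roughly synchronous motion. The forecaster reasoned that the furan ring would be partly formed along the way, and that this should keep the barrier under that of a carbocyclic analogue. It expected the cyano and acetoxymethyl groups to matter little for the barrier since they would sit on what it mistook for the spectator alkene, though the C4-C6 π bond in fact takes part in the retro-Diels-Alder step. The forecaster judged acetylene a poor sink for the released electrons. It expected the reaction to be uphill on balance, with the furan ring as the gain. The forecaster reasoned that the reward for releasing acetylene would be entropic rather than electronic.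

Now the count itself. Unless something else is named, an energy here is an electronic energy at ωB97M-V/def2-TZVP on geometries from B3LYP-D3(BJ)/def2-SVP in the gas phase, and a barrier is counted from the reactant at its lowest located minimum. The calculation gives this step a barrier of 43.3 kcal/mol in electronic energy above the reactant at its lowest located minimum at ωB97M-V/def2-TZVP//B3LYP-D3(BJ)/def2-SVP in the gas phase. Concerning the height of the climb, the blind forecast of 33.0 kcal/mol for the barrier in electronic energy above the reactant at its lowest located minimum at ωB97M-V/def2-TZVP//B3LYP-D3(BJ)/def2-SVP in the gas phase lies 10.3 kcal/mol under the calculated value.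

Next, the starting point. The minimum at the reactant end of the path is a starting point of its own, and from it the computed path has a barrier of 43.3 kcal/mol in electronic energy above the minimum at the reactant end of the path at ωB97M-V/def2-TZVP//B3LYP-D3(BJ)/def2-SVP in the gas phase.

Now the level of theory. With the saddle point and the minima on both sides kept as optimised at B3LYP-D3(BJ)/def2-SVP, the barrier in electronic energy above the reactant at its lowest located minimum in the gas phase comes to 38.3 kcal/mol at B3LYP-D3(BJ)/def2-SVP, 40.7 kcal/mol at B3LYP/6-31G(d), 42.3 kcal/mol at M06-2X/6-31G(d), 40.0 kcal/mol at M06-2X/def2-TZVP and 43.3 kcal/mol at ωB97M-V/def2-TZVP. Taken one by one, going from B3LYP-D3(BJ)/def2-SVP to B3LYP/6-31G(d)//B3LYP-D3(BJ)/def2-SVP, in electronic energy in the gas phase, raises the barrier, counted from the reactant at its lowest located minimum, by 2.4 kcal/mol. Then going from B3LYP-D3(BJ)/def2-SVP to M06-2X/6-31G(d)//B3LYP-D3(BJ)/def2-SVP, in electronic energy in the gas phase, raises the barrier, counted from the reactant at its lowest located minimum, by 4.0 kcal/mol. And going from B3LYP-D3(BJ)/def2-SVP to M06-2X/def2-TZVP//B3LYP-D3(BJ)/def2-SVP, in electronic energy in the gas phase, raises the barrier, counted from the reactant at its lowest located minimum, by 1.7 kcal/mol.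

Continuum media come last. Going from the gas phase to a conductor-like polarizable continuum model of acetonitrile at B3LYP-D3(BJ)/def2-SVP, in electronic energy, moves the barrier, counted from the reactant at its lowest located minimum, by 0.4 kcal/mol, which counts as about the same, and going from the gas phase to a conductor-like polarizable continuum model of toluene at B3LYP-D3(BJ)/def2-SVP, in electronic energy, moves the barrier, counted from the reactant at its lowest located minimum, by 0.2 kcal/mol, which counts as about the same. Going from the gas phase to the SMD (solvation model based on density) continuum model of acetonitrile at B3LYP-D3(BJ)/def2-SVP, in electronic energy, raises the barrier, counted from the reactant at its lowest located minimum, by 1.8 kcal/mol, and going from the gas phase to the SMD (solvation model based on density) continuum model of toluene at B3LYP-D3(BJ)/def2-SVP, in electronic energy, raises the barrier, counted from the reactant at its lowest located minimum, by 1.9 kcal/mol.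

Last, where the step leads. The path ends with a reaction energy in electronic energy between the minima at the two ends of the path at ωB97M-V/def2-TZVP//B3LYP-D3(BJ)/def2-SVP in the gas phase that comes to 14.8 kcal/mol. The geometry's own level has a reaction energy in electronic energy between the minima at the two ends of the path at B3LYP-D3(BJ)/def2-SVP in the gas phase that comes to 11.6 kcal/mol. The calculation also holds a reaction energy in electronic energy between the separate, relaxed molecules of the two sides at ωB97M-V/def2-TZVP//B3LYP-D3(BJ)/def2-SVP in the gas phase that comes to 18.4 kcal/mol. The blind forecast of 9.0 kcal/mol for the reaction energy in electronic energy between the separate, relaxed molecules of the two sides at ωB97M-V/def2-TZVP//B3LYP-D3(BJ)/def2-SVP in the gas phase lies 9.4 kcal/mol under the calculated value.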